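Start with what the drawing settles. The ring of `O=[C:8]1[CH2:7][C:6](C2CC2)(C2CC2)[CH2:4]1` has four atoms. C8 carries the carbonyl oxygen, C7 and C4 on either side of it are methylene carbons, and C6, bonded to both of these, carries two cyclopropyl groups. The step as drawn is `O=[C:8]1[CH2:7][C:6](C2CC2)(C2CC2)[CH2:4]1>>O=[C:8]=[CH2:7].C1CC1[C:6](C1CC1)=[CH2:4]`. As drawn, from left to right, this step is a [2+2] cycloreversion of a cyclobutanone to a ketene and an alkene. C7-C6 breaks and C4-C8 breaks; C7-C8 rises to a double bond, and C6-C4 rises to a double bond.

The drawing stops there. How high is the saddle point between the two ends? And if somebody quotes one figure for that height, what has gone into it? A sceptic wants the convention before the figure: unless the sentence names something else, read every energy as electronic energy at ωB97M-V/def2-TZVP on geometries from B3LYP-D3(BJ)/def2-SVP in the gas phase and every barrier as measured from the reactant at its lowest located minimum. For the bare saddle point the calculation gives a barrier of 47.4 kcal/mol in electronic energy above the reactant at its lowest located minimum at ωB97M-V/def2-TZVP//B3LYP-D3(BJ)/def2-SVP in the gas phase.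

What becomes of that height once vibrations enter? Zero-point energy is the vibrational energy that every molecule retains in its lowest vibrational state. With that term included, the saddle point stands at a barrier of 45.7 kcal/mol in electronic energy with zero-point energy above the reactant at its lowest located minimum at ωB97M-V/def2-TZVP//B3LYP-D3(BJ)/def2-SVP in the gas phase. And on the level of the geometries? Going from electronic energy to electronic energy with zero-point energy at B3LYP-D3(BJ)/def2-SVP in the gas phase lowers the barrier, counted from the reactant at its lowest located minimum, by 1.7 kcal/mol. Enthalpy is the next kind to examine, and here the step has a barrier of 45.9 kcal/mol in enthalpy above the reactant at its lowest located minimum at ωB97M-V/def2-TZVP//B3LYP-D3(BJ)/def2-SVP in the gas phase. The matching check on the geometries reads the same way: going from electronic energy to enthalpy at B3LYP-D3(BJ)/def2-SVP in the gas phase lowers the barrier, counted from the reactant at its lowest located minimum, by 1.5 kcal/mol.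

Free energy comes next, and it needs a choice of how the modes are treated. The harmonic treatment yields a barrier of 45.3 kcal/mol in free energy (harmonic, 1 atm) above the reactant at its lowest located minimum at ωB97M-V/def2-TZVP//B3LYP-D3(BJ)/def2-SVP in the gas phase. Going from electronic energy to free energy (harmonic, 1 atm) at B3LYP-D3(BJ)/def2-SVP in the gas phase lowers the barrier, counted from the reactant at its lowest located minimum, by 2.1 kcal/mol. What does the treatment of the low modes do to this? The computed answer is a barrier of 45.4 kcal/mol in free energy (low modes after Grimme, 1 atm) above the reactant at its lowest located minimum at ωB97M-V/def2-TZVP//B3LYP-D3(BJ)/def2-SVP in the gas phase. Going from electronic energy to free energy (low modes after Grimme, 1 atm) at B3LYP-D3(BJ)/def2-SVP in the gas phase lowers the barrier, counted from the reactant at its lowest located minimum, by 2.0 kcal/mol. One question remains for this kind of energy: what does the standard state do? The harmonic treatment now yields a barrier of 45.3 kcal/mol in free energy (harmonic, 1 M) above the reactant at its lowest located minimum at ωB97M-V/def2-TZVP//B3LYP-D3(BJ)/def2-SVP in the gas phase. With the low modes after Grimme, the step has a barrier of 45.4 kcal/mol in free energy (low modes after Grimme, 1 M) above the reactant at its lowest located minimum at ωB97M-V/def2-TZVP//B3LYP-D3(BJ)/def2-SVP in the gas phase.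

Now keep the geometries and change the level. The barrier in electronic energy above the reactant at its lowest located minimum in the gas phase, always with the saddle point and the minima on both sides as optimised at B3LYP-D3(BJ)/def2-SVP, comes to 40.2 kcal/mol at B3LYP-D3(BJ)/def2-SVP, 39.5 kcal/mol at B3LYP/6-31G(d), 39.5 kcal/mol at B3LYP-D3(BJ)/6-31G(d), 49.0 kcal/mol at M06-2X/6-31G(d) and 47.4 kcal/mol at ωB97M-V/def2-TZVP. What does each level do on its own? With B3LYP-D3(BJ)/def2-SVP as the reference, B3LYP/6-31G(d)//B3LYP-D3(BJ)/def2-SVP moves the barrier, counted from the reactant at its lowest located minimum, by no more than 0.7 kcal/mol, in electronic energy in the gas phase: the two values count as about the same. Next, with B3LYP-D3(BJ)/def2-SVP as the reference, B3LYP-D3(BJ)/6-31G(d)//B3LYP-D3(BJ)/def2-SVP moves the barrier, counted from the reactant at its lowest located minimum, by no more than 0.7 kcal/mol, in electronic energy in the gas phase: the two values count as about the same. Finally, with B3LYP-D3(BJ)/def2-SVP as the reference, M06-2X/6-31G(d)//B3LYP-D3(BJ)/def2-SVP gives a barrier, counted from the reactant at its lowest located minimum, that is 8.8 kcal/mol higher, in electronic energy in the gas phase.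

Where does the step lead? The step has a reaction energy that comes to 20.3 kcal/mol in electronic energy between the minima at the two ends of the path at ωB97M-V/def2-TZVP//B3LYP-D3(BJ)/def2-SVP in the gas phase. It also has a reaction energy that comes to 18.5 kcal/mol in electronic energy between the minima at the two ends of the path at B3LYP-D3(BJ)/def2-SVP in the gas phase.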